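We draw the step on the board as `C/[N:9]=[CH:2]/[O:8][c:1]1ccc(Cl)cn1>>C[N:9]([CH:2]=[O:8])[c:1]1ccc(Cl)cn1`. The left side has a six-membered ring with one ring nitrogen and a chlorine. C1 is the ring carbon next to that nitrogen, and the chlorine stands on the ring carbon opposite C1. C1 holds O8, O8 holds C2, and C2 bears one hydrogen and a double bond to N9, which carries the methyl group. On the right, N9 is bound to C1, keeps its methyl group and holds C2, and C2 now carries O8 as a carbonyl oxygen. So C1-N9 forms and C1-O8 breaks. O8-C2 rises to a double bond, and C2-N9 drops to a single bond.

The step drawn here, read from left to right, is a Chapman rearrangement.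

How high is the saddle point between these two structures? And when we say "the barrier", which number do we mean? How far apart do the kinds of energy stand for this one saddle point?

For the numbers that come, barriers are counted from the reactant at its lowest located minimum; unless something else is named they are given in electronic energy, in the gas phase, at ωB97M-V/def2-TZVP//B3LYP-D3(BJ)/def2-SVP. The calculation finds a 39.6 kcal/mol barrier in electronic energy above the reactant at its lowest located minimum at ωB97M-V/def2-TZVP//B3LYP-D3(BJ)/def2-SVP in the gas phase.

Now we walk through the other kinds of energy for the same saddle point. Zero-point energy comes next, with a 38.1 kcal/mol barrier in electronic energy with zero-point energy above the reactant at its lowest located minimum at ωB97M-V/def2-TZVP//B3LYP-D3(BJ)/def2-SVP in the gas phase. The enthalpy of activation is the difference in enthalpy, with zero-point and thermal motion included, between the saddle point and the reactant. For this kind of energy we write down a 38.0 kcal/mol barrier in enthalpy above the reactant at its lowest located minimum at ωB97M-V/def2-TZVP//B3LYP-D3(BJ)/def2-SVP in the gas phase. Harmonic free energy brings a 38.4 kcal/mol barrier in free energy (harmonic, 1 atm) above the reactant at its lowest located minimum at ωB97M-V/def2-TZVP//B3LYP-D3(BJ)/def2-SVP in the gas phase. Treating the low modes after Grimme gives a 38.2 kcal/mol barrier in free energy (low modes after Grimme, 1 atm) above the reactant at its lowest located minimum at ωB97M-V/def2-TZVP//B3LYP-D3(BJ)/def2-SVP in the gas phase.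

Now we change the standard state. The harmonic treatment then has a 38.4 kcal/mol barrier in free energy (harmonic, 1 M) above the reactant at its lowest located minimum at ωB97M-V/def2-TZVP//B3LYP-D3(BJ)/def2-SVP in the gas phase. The Grimme treatment there has a 38.2 kcal/mol barrier in free energy (low modes after Grimme, 1 M) above the reactant at its lowest located minimum at ωB97M-V/def2-TZVP//B3LYP-D3(BJ)/def2-SVP in the gas phase.

Where does the step lead? The reaction has a reaction energy in electronic energy between the minima at the two ends of the path at ωB97M-V/def2-TZVP//B3LYP-D3(BJ)/def2-SVP in the gas phase that comes to -21.1 kcal/mol. The same step has a reaction energy in electronic energy between the minima at the two ends of the path at B3LYP-D3(BJ)/def2-SVP in the gas phase that comes to -25.1 kcal/mol.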